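`C[c:5]1[n:11][n:9][cH:1][n:2][n:3]1.C[C:10]#[CH:6]>>C[C@@:5]12[N:11]=[N:9][C@@H:1]([N:2]=[N:3]1)[CH:6]=[C:10]2C`

`C[c:5]1[n:11][n:9][cH:1][n:2][n:3]1.[CH:10]#[CH:6]>>C[C@@:5]12[N:11]=[N:9][C@@H:1]([N:2]=[N:3]1)[CH:6]=[CH:10]2`

Each of the two reactions drawn here, read from left to right, is a Diels-Alder reaction of an azine with an alkyne.

One group separates the two structures: C10 of the alkyne carries a methyl group in the methyl member and a hydrogen in the hydrogen member. The alkyne is propyne in the methyl member and ethyne in the hydrogen member, and C6 carries a hydrogen in both. The other partner is the same molecule in both reactions, a tetrazine: a six-membered ring of four nitrogens and two carbons, with a methyl group on C5 and a hydrogen on C1. C5 and C1 stand opposite each other in the ring. Two bonds form, C5-C10 and C1-C6, and no bond breaks as drawn. The ring bonds C5-N3, C5-N11, N2-C1 and N9-C1 drop to single bonds, N3-N2 and N11-N9 rise to double bonds, and C10-C6 goes from a triple to a double bond. The changed group sits directly on a reacting atom: C10 gains the bond to C5, which carries the ring's methyl group. Each product is a bicyclic cage with C5 and C1 as bridgeheads, linked by three bridges of two atoms each: N11 and N9, N2 and N3, and C6 and C10, each pair joined by a double bond.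

Each structure is the one optimised in the gas phase, with the solvent model added by a single-point calculation; the numbers compared are electronic energies at B3LYP-D3(BJ)/def2-SVP; two barriers that lie 1.0 kcal/mol or less apart count as too close to call; the zero of both barriers is the separated molecules.

In the gas phase the barrier is 15.3 kcal/mol for the methyl member and 14.2 kcal/mol for the hydrogen member: the two lie 1.1 kcal/mol apart, and the hydrogen member has the lower barrier.

The barriers in a conductor-like polarizable continuum model of acetonitrile are 14.8 kcal/mol for the methyl member and 14.0 kcal/mol for the hydrogen member, a gap of 0.8 kcal/mol: too close to call.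

The change from the gas phase to the conductor-like model of acetonitrile moves the methyl member's barrier by -0.5 kcal/mol and the hydrogen member's by -0.2 kcal/mol: the gap (the hydrogen member's barrier less the methyl member's) goes from -1.1 kcal/mol to -0.8 kcal/mol and so moves by 0.3 kcal/mol.

Over 150 counted pairs, made of 119 reactions of this class, the sizes of the moves have these medians: 0.3 kcal/mol for a barrier, 0.4 kcal/mol for a gap; for eight of ten gaps the move is 0.9 kcal/mol or less; the order that is called in the gas phase, in 74 pairs, stands in the conductor-like model of acetonitrile in 52, is turned round in 1 and is too close to call in 21; this pair is among those counted.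

Turning to a further pair of the class, the gap in the conductor-like model of acetonitrile is estimated as the gap in the gas phase, plus or minus 0.9 kcal/mol in eight cases of ten; the barriers themselves move no further in this class: 0.3 kcal/mol in the median against 0.4 kcal/mol; how true the continuum model is lies outside these numbers.

Worked on this pair: a move of 0.3 kcal/mol, within the allowance of 0.9 kcal/mol; the hydrogen member has the lower barrier in the gas phase; in the conductor-like model of acetonitrile the two are too close to call.

How often such an estimate holds was counted on some computed cases of the class; for further cases it may hold less often.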